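The bonds at stake in `O=[N+]([O-])[C@H:2]1[CH:7]=[N:6][CH2:5]1>>O=[N+]([O-])/[CH:2]=[CH:7]\[N:6]=[CH2:5]` are C2-C5, C2-C7, N6-C5 and C7-N6. C2-C5 breaks, and no bond forms as drawn. C2-C7 rises to a double bond, N6-C5 rises to a double bond, and C7-N6 drops to a single bond. The reactant carries a four-membered ring with one nitrogen, and a nitro group stands on a ring carbon. That carbon is C2, one end of the bond that breaks; the other end, C5, is a methylene group.

The step drawn here, read from left to right, is a four-electron ring opening of a 1-azetine.

Here, by bond order is meant the Wiberg bond order in the IAO basis, by charge the IAO charge, at B3LYP-D3(BJ)/def2-SVP. Three questions remain open from the drawing alone. How far has C2-C5 stretched at the saddle point, and how much of that bond remains? Have the two double bonds of the product developed to the same degree while the ring double bond gives way? And do the two ends of the breaking bond take on charge alike, given that only C2 bears the nitro group?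

The path starts from a C2-C5 distance of 1.56 Å at the reactant end of the path and reaches a C2-C5 distance of 2.16 Å at the transition state. The calculation shows C2-C5 with a bond order of 0.53, and C2-C5 stands at 47% of its change in bond order. The remaining three bonds show C2-C7 with a bond order of 1.25, N6-C5 with a bond order of 1.36 and C7-N6 with a bond order of 1.65.

On the end bearing the nitro group, the computed charges are -0.10 e on C2 at the reactant end of the path and -0.19 e on C2 at the transition state. The methylene end has -0.12 e on C5 at the reactant end of the path and -0.05 e on C5 at the transition state.

Where along the path does this structure lie? The transition state is central, and the path has a single stage.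

How high is the climb, and where does the step end? For the energies, the level is ωB97M-V/def2-TZVP//B3LYP-D3(BJ)/def2-SVP in the gas phase and the energies are given in free energy (harmonic, 1 atm), unless something else is named; a barrier is counted from the reactant at its lowest located minimum. The step has a 38.5 kcal/mol barrier in free energy (harmonic, 1 atm) above the reactant at its lowest located minimum at ωB97M-V/def2-TZVP//B3LYP-D3(BJ)/def2-SVP in the gas phase. It ends with a -3.5 kcal/mol reaction energy in free energy (harmonic, 1 atm) between the separate, relaxed molecules of the two sides at ωB97M-V/def2-TZVP//B3LYP-D3(BJ)/def2-SVP in the gas phase.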